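Student: In `COC(=O)[CH:9]=[N+:6]=[N-:8].CCO[C:7]#[CH:3]>>CCO[C:7]1=[CH:3][N:8]=[N:6][C@H:9]1C(=O)OC`, which bonds have to be made and broken, and what becomes of each molecule?

Tutor: The bonds to make are C9-C7 and N8-C3. The step drawn here, read from left to right, is a 1,3-dipolar cycloaddition of a diazo compound to an alkyne. Nothing is broken outright: C9-N6 is double on the left and single on the right, and C7-C3 is triple on the left and double on the right. The first molecule is the diazo compound, a chain of C9, N6 and N8 with a formal positive charge on N6 and a formal negative charge on N8. C9 carries one hydrogen and a methyl ester group. The second molecule is the alkyne, with an ethoxy group on C7 and a hydrogen on the terminal carbon C3. The product is a single neutral molecule built on a five-membered ring, running C9, C7, C3, N8, N6 and back to C9, with a nitrogen-nitrogen double bond in it. The new bond C9-C7 joins the carbon bearing the ester group to the carbon bearing the ethoxy group. C9 is bonded to N6, C7, its hydrogen and the ester group, and it is drawn as a stereocentre with one defined configuration.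

One set of geometries, optimised at B3LYP-D3(BJ)/def2-SVP, serves both levels; reaction energies are differences between the separate, relaxed molecules of the two sides; the comparison is of electronic energies in the gas phase. This step's reaction energy is -54.5 kcal/mol at B3LYP-D3(BJ)/def2-SVP and -56.6 kcal/mol at ωB97M-V/def2-TZVP: a shift of -2.1 kcal/mol. Among the 479 steps counted for this class, the median shift is -2.4 kcal/mol and eight of ten fall between -4.2 kcal/mol and -0.6 kcal/mol; this step is among those counted and lies inside that span. As to a further step of the class, the estimate of the reaction energy at ωB97M-V/def2-TZVP is the value at B3LYP-D3(BJ)/def2-SVP less 2.4 kcal/mol, give or take 1.8 kcal/mol (how far that span reaches from its median); that margin is on the change of level alone. Applied to this step, the rule turns -54.5 kcal/mol into -56.9 kcal/mol (less 2.4 kcal/mol), against -56.6 kcal/mol at ωB97M-V/def2-TZVP; the difference, 0.3 kcal/mol, is inside the margin.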